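Question: how high is the barrier for the break-up of `[H]/N=C1/C=CC(=O)O1` into three small molecules, and what does the transition state look like?

The forecaster could see the drawn structures, the list of bonds that change, the level of theory and the medium; it could see no energy, no length and no bond order from the calculation. The labelled reaction is `[H]/N=[C:7]1\[O:8][C:9](=[O:6])[CH:1]=[CH:5]1>>[O+:6]#[C-:9].[CH:1]#[CH:5].N=[C:7]=[O:8]`. The reactant is a five-membered ring made of C7, O8, C9, C1 and C5, with O6 outside the ring on C9 and an imine nitrogen outside the ring on C7. Three ring bonds are given up: C1-C9 breaks, C7-C5 breaks and C9-O8 breaks. C9 leaves with O6 as `[C-]#[O+]`, C1 and C5 stay joined as `C#C`, and C7 keeps O8 and the nitrogen as `N=C=O`.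

The forecaster reasoned that a ring falling apart into three pieces should cost much energy, and that two of the fragments should be energy-rich against the bonds they replace. From this it expected a transition state that looks like the products, with the breaking bonds already stretched. The forecaster thought that C7-C5 would be the most stretched bond, since the rehybridisation toward the new triple bond should be the hardest to reach. The forecaster argued that the cleavage of C9-O8 should be helped by the multiple bonds developing on either side of it, and that this bond would therefore be stretched less. The forecaster judged that the imine group and the exocyclic oxygen should keep the barrier down somewhat, but that it would stay high.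

Now the calculation, geometry first. The ring starts with C7-C5 at 1.48 Å at the reactant end of the path and C9-O8 at 1.39 Å. At the saddle point the optimised structure has C7-C5 at 2.03 Å at the transition state. On this carbon-carbon distance, the forecast of 2.20 Å for C7-C5 came out 0.17 Å too long. The ring carbon-oxygen bond is found as C9-O8 at 2.19 Å. The forecast of 1.90 Å for C9-O8 came out 0.29 Å too short. The third breaking bond appears as C1-C9 at 2.23 Å. The structure is a true saddle point with a single imaginary frequency of 569i cm-1, and C7-C5 makes up 73% of the stretching of the three breaking bonds in the imaginary mode.

How far have the bonds come? A word on terms: by bond order is meant the Wiberg bond order in the IAO basis, by charge the IAO charge, at B3LYP-D3(BJ)/def2-SVP. Bond by bond, C9-O8 has made 83% of its change in bond order at the transition state, C1-C9 has made 74% of its change in bond order and C7-C5 has made 65% of its change in bond order. Over all three, the three breaking bonds have made 74% of their change in bond order on average. As for the place of the saddle point on the path, the blind forecast that the transition state would be late holds: the saddle point is late.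

The energies remain, and their convention is this: barriers are counted from the minimum at the reactant end of the path; unless something else is named they are given in electronic energy, in the gas phase, at ωB97M-V/def2-TZVP//B3LYP-D3(BJ)/def2-SVP. The fragmentation comes with a 47.3 kcal/mol reaction energy in electronic energy between the minima at the two ends of the path at ωB97M-V/def2-TZVP//B3LYP-D3(BJ)/def2-SVP in the gas phase. To reach the saddle point the molecule has to pass a barrier in electronic energy above the minimum at the reactant end of the path at ωB97M-V/def2-TZVP//B3LYP-D3(BJ)/def2-SVP in the gas phase that comes to 98.6 kcal/mol. Set against that value, the blind forecast of 60.0 kcal/mol for the barrier in electronic energy above the minimum at the reactant end of the path at ωB97M-V/def2-TZVP//B3LYP-D3(BJ)/def2-SVP in the gas phase came out 38.6 kcal/mol too low.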